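`[CH3:1][OH:3].C/[N:6]=[CH:7]/CC1CCC1`

The question is which bonds change between the two sides of this step and what the calculation gives for it. On the left, a hydroxyl group sits on C1 of methanol, and the imine carries a methyl group on N6 and a cyclobutylmethyl group on C7, in `[CH3:1][OH:3].C/[N:6]=[CH:7]/CC1CCC1>>[CH2:1]=[O:3].C[NH:6][CH2:7]CC1CCC1`. The step drawn here, read from left to right, is an uncatalysed transfer of two hydrogens from an alcohol to an imine. Methanol, `[CH3:1][OH:3]`, has three hydrogens on C1, among them H1, and it has H3 on O3. The imine, `C/[N:6]=[CH:7]/CC1CCC1`, has a double bond between C7 and N6, and C7 bears one hydrogen. The cyclobutylmethyl group joins C7 through a methylene carbon to a carbon ring of four atoms. On the right stand formaldehyde, `[CH2:1]=[O:3]`, and the amine `C[NH:6][CH2:7]CC1CCC1`. H1 passes from C1 to C7: H1-C1 breaks and H1-C7 forms. H3 passes from O3 to N6: O3-H3 breaks and H3-N6 forms. C1-O3 rises to a double bond, and C1 ends with two hydrogens. C7-N6 drops to a single bond, C7 ends as a methylene carbon, and N6 now bears one hydrogen. Each reaction energy is taken between the separate, relaxed molecules of the two sides; only the level of the energy changes: the geometries are those of B3LYP-D3(BJ)/def2-SVP; the energies are electronic, in the gas phase. For this step the calculation gives a reaction energy of -0.7 kcal/mol at B3LYP-D3(BJ)/def2-SVP and of 1.3 kcal/mol at ωB97M-V/def2-TZVP, a shift of +2.0 kcal/mol; so the reaction energy changes sign with the level. Within the class, over 168 counted steps, the same change of level shifts the reaction energy by +1.7 kcal/mol in the median, by +0.2 kcal/mol to +2.8 kcal/mol in eight of ten; this step is among those counted and lies inside that span. On a further step of the class, add 1.7 kcal/mol to its reaction energy at B3LYP-D3(BJ)/def2-SVP to estimate the one at ωB97M-V/def2-TZVP; the margin is 1.5 kcal/mol, as far as that span reaches from the median; the margin tells how well the one level can stand in for the other in this class, not how accurate either is. On this step: -0.7 kcal/mol plus 1.7 kcal/mol gives 1.0 kcal/mol, against 1.3 kcal/mol at ωB97M-V/def2-TZVP, a gap of 0.3 kcal/mol, inside the margin.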